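The question is what the step `[cH:5]1[cH:4][n:10][n:3][cH:11][n:2]1.C[Se][CH:6]=[CH2:7]>>C[Se][C@H:6]1[C@@H:11]2[N:3]=[N:10][C@@H:4]([CH:5]=[N:2]2)[CH2:7]1` makes and breaks, and what sits at its reacting atoms.

As drawn, from left to right, this step is a Diels-Alder reaction of an azine with an alkene.

Two bonds have to be made, C4-C7 and C11-C6, and no bond is lost outright. The azine `[cH:5]1[cH:4][n:10][n:3][cH:11][n:2]1` is a triazine, a six-membered ring of three carbons and three nitrogens that runs C4, N10, N3, C11, N2, C5. C4 and C11 stand across this ring from each other, and each carries one hydrogen. C11 lies between two nitrogens, N3 and N2, while C4 lies between N10 and C5. The alkene `[CH2:7]=[CH:6][Se]C` is methyl vinyl selenide. C7 is its methylene end, with two hydrogens, and C6 carries one hydrogen and the methylseleno group. The double bond C7-C6 drops to a single bond. In the ring, C4-N10, N3-C11, C5-C4 and C11-N2 drop to single bonds, while N10-N3 and C5-N2 rise to double bonds. The product `C[Se][C@@H:6]1[CH2:7][C@@H:4]2[CH:5]=[N:2][C@H:11]1[N:3]=[N:10]2` is a bicyclic molecule with C4 and C11 as its bridgeheads, joined by three bridges of two atoms each: N10 and N3, C5 and N2, C7 and C6.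

Electronic energies in the gas phase are used throughout; the geometries come from B3LYP-D3(BJ)/def2-SVP and stay the same at both levels; by reaction energy is meant the difference between the separate, relaxed molecules of the two sides. The reaction energy of this step is -14.0 kcal/mol at B3LYP-D3(BJ)/def2-SVP, -17.7 kcal/mol at ωB97M-V/def2-TZVP, a shift of -3.7 kcal/mol. For this class (586 counted steps), shifts run from -5.1 kcal/mol to -2.7 kcal/mol in eight cases of ten, with a median of -3.8 kcal/mol; this step, one of those counted, lies inside that span. With a further step of this class in hand, the estimate of the reaction energy at ωB97M-V/def2-TZVP is the value at B3LYP-D3(BJ)/def2-SVP less 3.8 kcal/mol, with a margin of 1.3 kcal/mol, as far as that span reaches from the median; such a margin covers the move from one level to the other and says nothing of the error left at the second. On this step: -14.0 kcal/mol less 3.8 kcal/mol gives -17.8 kcal/mol; at ωB97M-V/def2-TZVP the calculation gives -17.7 kcal/mol; the difference, 0.1 kcal/mol, is inside the margin.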